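`C/[N:1]=[N+:6](\C)[N-:7]C1CC1.C[C:2]#[C:3]Br`

Two bonds have to be made, N1-C2 and N7-C3, in the reaction `C/[N:1]=[N+:6](\C)[N-:7]C1CC1.C[C:2]#[C:3]Br>>C[N:1]1[N:6](C)[N:7](C2CC2)[C:3](Br)=[C:2]1C`. The step drawn here, read from left to right, is a 1,3-dipolar cycloaddition of an azimine to an alkyne. Two molecules stand on the left. The azimine `C/[N:1]=[N+:6](\C)[N-:7]C1CC1` is an open chain of three nitrogen atoms, N1, N6 and N7, drawn with a double bond N1-N6 and a single bond N6-N7, a formal positive charge on N6 and a formal negative charge on N7. The alkyne `C[C:2]#[C:3]Br` has a triple bond between C2 and C3. One molecule stands on the right: `C[N:1]1[N:6](C)[N:7](C2CC2)[C:3](Br)=[C:2]1C`, a ring of five atoms in the sequence N1, N6, N7, C3, C2, drawn with no formal charge on any atom. The new bond N1-C2 joins the end nitrogen that carries a methyl group to the alkyne carbon that carries a methyl group. The new bond N7-C3 joins the other end nitrogen, which carries a cyclopropyl group, to the alkyne carbon that carries the bromine atom. No bond of either reactant is lost outright: N1-N6 drops to a single bond, and the triple bond C2-C3 stands as a double bond in the product. Energies, geometries and harmonic frequencies alike come from B3LYP-D3(BJ)/def2-SVP, gas phase; each reaction energy is the difference between the separate, relaxed molecules of the two sides: what the product side has, less what the reactant side has; the class is one in which two molecules become one. In electronic energy the reaction energy is -59.8 kcal/mol, with zero-point energy -56.3 kcal/mol: this step's correction comes to +3.5 kcal/mol. Zero-point energy is what vibrations hold even at absolute zero; one molecule made from two has more vibrations than the two had together. Across all classes, over 22,029 computed steps in which two molecules become one (none larger than 28 non-hydrogen atoms), the corrections centre on a median of +4.5 kcal/mol, with four in five between +3.4 kcal/mol and +5.6 kcal/mol; where no class is known, add 4.5 kcal/mol to the electronic reaction energy and keep a margin of 1.1 kcal/mol. That margin comes from the classes counted, most of them cycloadditions, and holds less often outside them. Set apart as this class, 413 counted steps show a median correction of +4.1 kcal/mol, with +3.6 kcal/mol to +4.5 kcal/mol for four in five; the step told here stands under that range. The finer rule puts the reaction energy with zero-point energy of a further step of the class at its electronic reaction energy plus 4.1 kcal/mol, margin 0.5 kcal/mol, as far as that range reaches from the median; it is the correction's spread that the margin measures: how accurate the reaction energy is at this level is another matter. Here the rule by the count of molecules yields -55.3 kcal/mol and the calculation -56.3 kcal/mol: a gap of 1.0 kcal/mol, inside that rule's margin of 1.1 kcal/mol. Worked with the class's median, -59.8 kcal/mol plus 4.1 kcal/mol comes to -55.7 kcal/mol, 0.6 kcal/mol from the computed -56.3 kcal/mol, outside the class's margin of 0.5 kcal/mol; on this step the class's rule is the closer of the two.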